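What sits on the reacting atoms, before any energy enters? The reaction as drawn is `O=C[C:5]([CH:1]=[CH2:4])=[CH2:7].Fc1cc(F)cc(C[CH:9]=[O:3])c1>>O=C[C:5]1=[CH:1][CH2:4][C@@H:9](Cc2cc(F)cc(F)c2)[O:3][CH2:7]1`. Two bonds form, C4-C9 and C7-O3, while C9-O3, C1-C4 and C5-C7 drop to single bonds, C1-C5 rises to a double bond, and a ring of six atoms closes. C4 and C7 are the methylene ends of the diene `[CH2:4]=[CH:1][C:5](=[CH2:7])C=O`. C9 and O3 are the aldehyde carbon and oxygen of `O=CCc1cc(F)cc(F)c1`. The group that varies sits on C5, which forms no new bond itself. C5 is joined directly to C7, and C1 stands between C5 and C4. The bromo member carries bromine on that same atom, in the diene `C=CC(=C)Br`, and its aldehyde partner is unchanged. So the change stands next to a reacting atom, one bond away from it.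

What should a swap at that position do? The forecaster reasoned that bromine would be only a weak perturbation of the diene. The forecaster expected the formyl group to make C7 an electron-poor end open to attack by the oxygen lone pair. It reasoned that this match should give the formyl member the lower barrier, and it guessed a size for the gap.

The level is ωB97M-V/def2-TZVP//B3LYP-D3(BJ)/def2-SVP in the gas phase, the energies are given in electronic energy and a barrier is counted from the separated molecules, unless something else is named. Each member's transition state is the exo one; the endo paths are not compared here. The blind forecast that the formyl member would have the lower barrier holds: the barrier in electronic energy above the separated molecules at ωB97M-V/def2-TZVP//B3LYP-D3(BJ)/def2-SVP in the gas phase for the formyl member, 20.6 kcal/mol, is lower than that for the bromo member, 25.4 kcal/mol. As to the size of the gap, the blind forecast of 2.5 kcal/mol for the gap by which the formyl member would lie below the other, both barriers taken in electronic energy above the separated molecules at ωB97M-V/def2-TZVP//B3LYP-D3(BJ)/def2-SVP in the gas phase, came out 2.3 kcal/mol too small. Taken from one member to the other in the calculation, the barrier in electronic energy above the separated molecules at ωB97M-V/def2-TZVP//B3LYP-D3(BJ)/def2-SVP in the gas phase of the formyl member lies 4.8 kcal/mol below that of the bromo member.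

That settles the energy and leaves the structures open. The group on C5 stands next to C7, so what has to be known is the length of the bond forming there. How long is C7-O3 at each transition state? C7-O3 at the transition state of the bromo member, 2.02 Å, is longer than that bond at the transition state of the formyl member, 1.97 Å. And what of C4-C9, at the other end of the diene? C4-C9 at the transition state of the bromo member, 2.06 Å, is shorter than that bond at the transition state of the formyl member, 2.11 Å.

Does the atom beside the varied group carry the same charge in both? The charges are IAO charges and the bond orders are of Wiberg's kind, in the IAO basis, at B3LYP-D3(BJ)/def2-SVP, and the charge on C7 at the transition state of the bromo member, -0.13 e, is more negative than that at the transition state of the formyl member, -0.10 e. What about the other reacting atoms? The two members are about the same in the charge on C4, the charge on C9 and the charge on O3, all at the transition state. Where on the path do the two saddle points stand? The transition state is central in both members.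

Where does the step end? The reaction energy in electronic energy between the separate, relaxed molecules of the two sides at ωB97M-V/def2-TZVP//B3LYP-D3(BJ)/def2-SVP in the gas phase for the bromo member, -30.2 kcal/mol, is higher than that for the formyl member, -33.0 kcal/mol.

A sceptic still asks how far the difference hangs on the method. The barrier in electronic energy above the separated molecules at B3LYP-D3(BJ)/def2-SVP in the gas phase for the bromo member, 19.3 kcal/mol, is higher than that for the formyl member, 14.9 kcal/mol.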